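Let us put the step on the board: `[C:7]([CH:10]=[CH2:6])(C)([O:4][c:2]1[c:3]([c:1]2ccc(c[c:8]2[cH:11][cH:5]1)-c1ccc(F)cc1)-c1cnccc1)C>>[O:4]=[C:2]1[C:3](=[c:1]2ccc(-c3ccc(cc3)F)c[c:8]2=[CH:11][C@@H:5]1[CH2:6][CH:10]=[C:7](C)C)c1cnccc1`.

The forecaster thought first about C5 and judged it a costly place for the new bond. It reasoned that a bond at C5 should force an ortho-quinoid pattern across the two fused rings. It argued that both rings would lose their aromatic character. The forecaster reasoned that the product should lie well uphill. It expected the transition state to feel part of that penalty.

In kind, the step is a Claisen shift of an allyl aryl ether.

Let us read the drawing slowly. On the left, O4 joins ring carbon C2 to C7, and C7 bears two methyl groups and the vinyl group made of C10 and C6. C2 stands between C3, which carries the pyridyl ring, and C5, which carries a hydrogen. The fluorophenyl ring sits on the second ring of the fused pair. On the right, one bond forms, C6-C5, and one breaks, C7-O4. O4-C2 becomes a double bond, and so does C10-C7. C6-C10 drops to a single bond, as do C5-C11 and C2-C3. C11-C8 and C1-C3 rise to double bonds.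

Back to the forecaster at the board. It reasoned that the two methyl groups on C7 should weaken the carbon-oxygen bond. It expected them to stabilize developing positive character at C7 and to take some energy off the barrier. It expected the lost character of the second ring to add energy back. The forecaster judged that the pyridyl and fluorophenyl groups should matter little. The forecaster concluded with a single figure for the barrier.

For the geometry, the forecaster reasoned that the tertiary center should stretch C7-O4 considerably. It pictured a loose, dissociative transition state. It reasoned that the uphill step should push the transition state toward the product and should shorten the forming C6-C5 bond. It expected the looseness from the tertiary carbon to work against that shortening.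

Now we turn to the calculation. The neural network potential OrbMol v2 gave both energies and geometries. Barriers count from the starting minimum, in gas-phase electronic energy, unless noted.

We take the two sides of the step first, and the calculation returns a reaction energy of 21.0 kcal/mol, from start to end of the path. For the saddle point we have a barrier of 39.2 kcal/mol. The blind guess of 38.0 kcal/mol for the barrier turned out 1.2 kcal/mol too low. One starting conformer underlies the barrier.

What does the saddle point look like, bond by bond? GFN2-xTB yielded the Wiberg bond orders. The two bonds drawn as forming and breaking come to a bond order of 0.36 for C6-C5 in the transition structure and a bond order of 0.20 for C7-O4. Around O4 and C2 we find a bond order of 1.49 for O4-C2 and a bond order of 1.18 for C2-C3. Elsewhere in the ring system there are a bond order of 1.33 for C5-C11, a bond order of 1.42 for C11-C8 and a bond order of 1.40 for C1-C3. The chain of C7, C10 and C6 shows a bond order of 1.45 for C10-C7 and a bond order of 1.43 for C6-C10.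

Now the distances. For the new bond, the product has a C6-C5 distance of 1.57 Å at the product end of the path, and the saddle point has a C6-C5 length of 2.13 Å at the saddle point. The forecast of 2.18 Å for C6-C5 came out 0.05 Å too long.

For the breaking bond, the reactant has C7-O4 measuring 1.46 Å in the path's first minimum, and the saddle point has a C7-O4 length of 2.24 Å at the transition state. The guess of 2.45 Å for C7-O4 came out 0.21 Å too long. The potential approximates ωB97M-V in def2-TZVPD. A shift fitted to DFT on like steps lowered the energy of the saddle point by three tenths of a kcal/mol.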